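`[CH2:7]=[N+:1]=[N-:6].O=[N+]([O-])/[CH:3]=[CH:5]/C1CC1`

Can you walk me through what this diazo compound and this alkene make, atom by atom?

Gladly. Start with the groups at the carbons that react: C3 carries a nitro group, its neighbour C5 carries a cyclopropyl group, and C7 is a methylene end with two hydrogens, all in the step as drawn, `[CH2:7]=[N+:1]=[N-:6].O=[N+]([O-])/[CH:3]=[CH:5]/C1CC1>>O=[N+]([O-])[C@@H:3]1[N:6]=[N:1][CH2:7][C@H:5]1C1CC1`. The step drawn here, read from left to right, is a 1,3-dipolar cycloaddition of a diazo compound to an alkene.

Two molecules stand on the left. `[CH2:7]=[N+:1]=[N-:6]` is the diazo compound, a chain of C7, N1 and N6 with a double bond C7-N1, a double bond N1-N6, a formal plus charge on N1 and a formal minus charge on N6. `O=[N+]([O-])/[CH:3]=[CH:5]/C1CC1` is the alkene: C3 and C5 are joined by a double bond, each holds one hydrogen, and the nitro and cyclopropyl groups stand trans across it as drawn.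

One molecule stands on the right, `O=[N+]([O-])[C@@H:3]1[N:6]=[N:1][CH2:7][C@H:5]1C1CC1`, with a ring of five atoms: three carbons and two nitrogens. Two bonds are new. C7-C5 forms between the methylene end and the carbon with the cyclopropyl group, and N6-C3 forms between the terminal nitrogen and the carbon with the nitro group. C5-C3 drops to a single bond, and C7-N1 drops to a single bond. N1 and N6 have lost their formal charges, and C3 and C5 are drawn as stereocentres.

A reaction energy is the difference between the separate, relaxed molecules of the two sides; all energies are electronic energies in the gas phase; the geometries come from B3LYP-D3(BJ)/def2-SVP and stay the same at both levels. From B3LYP-D3(BJ)/def2-SVP to ωB97M-V/def2-TZVP this step's reaction energy goes from -28.2 kcal/mol to -34.7 kcal/mol, a shift of -6.5 kcal/mol. In this class, with 719 steps counted, the same change of level shifts the reaction energy by -5.9 kcal/mol in the median, by -7.4 kcal/mol to -4.4 kcal/mol in eight of ten; this step, one of those counted, lies inside that span. For a further step of this class, its reaction energy at B3LYP-D3(BJ)/def2-SVP less 5.9 kcal/mol stands for the one at ωB97M-V/def2-TZVP, give or take 1.5 kcal/mol, as far as that span reaches from the median; the margin tells how well the one level can stand in for the other in this class, not how accurate either is. Applied to this step, the rule turns -28.2 kcal/mol into -34.1 kcal/mol (less 5.9 kcal/mol); the calculation at ωB97M-V/def2-TZVP has -34.7 kcal/mol; 0.6 kcal/mol apart, inside the margin.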